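What sits on and next to the reacting atoms can be read from the step as drawn: `C[N+:4](=[CH2:5])[N-:6]C(=O)C(F)(F)F.CC(=O)[C:3](C)=[CH2:2]>>CC(=O)[C@@:3]1(C)[N:6](C(=O)C(F)(F)F)[N:4](C)[CH2:5][CH2:2]1`. The step drawn here, read from left to right, is a 1,3-dipolar cycloaddition of an azomethine imine to an alkene.

What is the azomethine imine? It is a chain of three atoms: C5, N4 and N6. C5 is a methylene end with two hydrogens. N4, the middle atom, is double-bonded to C5 and carries a methyl group and the formal positive charge. N6, at the other end, carries the formal negative charge and a trifluoroacetyl group, whose carbonyl carbon is bonded directly to N6 and bears a trifluoromethyl group.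

What is the alkene? Its double bond joins C2 and C3. C2 is a methylene end with two hydrogens. C3 carries a methyl group and an acetyl group, and the carbonyl carbon of that acetyl group is bonded directly to C3.

Which bonds are new on the product side? Two bonds form. C5-C2 is the new bond between the two methylene ends, and N6-C3 is the new bond between the nitrogen end of the azomethine imine and the substituted carbon of the alkene.

Which bonds are gone? None breaks outright in the drawing. C5-N4 drops to a single bond, and C2-C3 drops to a single bond.

What stands on the product side? It is one molecule with a saturated five-membered ring, whose atoms run C3, N6, N4, C5, C2. Both nitrogens are formally neutral. C3 now bears four different substituents, namely acetyl, methyl, N6 and C2, and it is drawn as a stereocentre of one configuration.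

The energies are electronic, in the gas phase; a reaction energy is the difference between the separate, relaxed molecules of the two sides; both levels are run on one set of geometries, from B3LYP-D3(BJ)/def2-SVP. For this step the calculation gives a reaction energy of -31.9 kcal/mol at B3LYP/def2-SVP and of -43.1 kcal/mol at B3LYP-D3(BJ)/def2-SVP; the shift is -11.2 kcal/mol. For this class (238 counted steps), the median shift is -8.8 kcal/mol, with eight of ten between -10.7 kcal/mol and -7.3 kcal/mol; this step is among those counted and lies under that span. For a further step of this class, take 8.8 kcal/mol off its reaction energy at B3LYP/def2-SVP to estimate the one at B3LYP-D3(BJ)/def2-SVP, with a margin of 1.9 kcal/mol (how far that span reaches from its median); the margin is on the shift between the two levels alone, not on how accurate either level is. This step by the rule: -31.9 kcal/mol less 8.8 kcal/mol comes to -40.7 kcal/mol, where B3LYP-D3(BJ)/def2-SVP gives -43.1 kcal/mol, a gap of 2.4 kcal/mol, outside the margin.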